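`FC(F)C/[C:1](=[O+:8]/[O-:5])[CH2:9]C(F)F`

C1 of the reactant `[O-:5][O+:8]=[C:1](CC(F)F)[CH2:9]C(F)F` carries two methylene groups, each capped by a difluoromethyl group, and stands doubly bonded to O8. O8 bears a formal positive charge and is bonded in turn to the end oxygen O5, which bears a formal negative charge. C9 is one of the two methylene carbons; it holds two hydrogens, H9 among them, and its difluoromethyl group. The fluorines stand on the carbon bonded to C9 and on none of the reacting atoms. The step as drawn is `FC(F)C/[C:1](=[O+:8]/[O-:5])[CH2:9]C(F)F>>FC(F)C/[C:1]([O:8][OH:5])=[CH:9]\C(F)F`. As drawn, from left to right, this step is a 1,4-shift of a hydrogen from the syn alkyl group of a carbonyl oxide to its end oxygen. The chain C9, C1, O8, O5 links the carbon that gives up H9 to the oxygen that receives it. The H9-C9 bond breaks and the H9-O5 bond forms. In the same step, C9-C1 rises to a double bond and C1-O8 drops to a single bond. The product `[OH:5][O:8]/[C:1](=[CH:9]/C(F)F)CC(F)F` is an alkenyl hydroperoxide with no formal charges: O5 now bears the former H9, and C9 now bears one hydrogen beside its difluoromethyl group. In this class one molecule passes through the saddle point; level, geometries and harmonic frequencies: B3LYP-D3(BJ)/def2-SVP; an ideal gas, 298.15 K, 1 atm; barriers count from the reactant at its lowest located minimum. A free energy of activation holds more than the electronic barrier: the changes in zero-point energy and thermal enthalpy, and the entropy change times minus the temperature. A correction of -2.1 kcal/mol leads from this step's barrier of 15.9 kcal/mol in electronic energy to 13.8 kcal/mol in free energy. In the 52 steps counted for this class the median correction is -2.5 kcal/mol, four in five from -3.5 kcal/mol to -2.1 kcal/mol; this step's correction lies at the upper end of that range. A margin of 1.0 kcal/mol around the electronic barrier less 2.5 kcal/mol took in at least four in five of these steps: keep it for a further step. For this step the median correction gives 13.4 kcal/mol, the computed barrier 13.8 kcal/mol: a gap of 0.4 kcal/mol, inside the margin.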